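At the reactant end of the path stand two separate molecules, the azide `COC(=O)N=[N+]=[N-]` and the alkyne `C#CCc1ccccn1`, each with its bonds as drawn. The step to be followed is `COC(=O)[N:4]=[N+:9]=[N-:2].c1ccc(C[C:5]#[CH:7])nc1>>COC(=O)[n:4]1[n:9][n:2][cH:7][c:5]1Cc1ccccn1`. The step drawn here, read from left to right, is a 1,3-dipolar cycloaddition of an azide to an alkyne.

In the azide, the three nitrogen atoms form a chain: N4 carries the carbonyl carbon of the methoxycarbonyl group, N9 is drawn doubly bonded to both neighbours and bears a formal positive charge, and N2 at the open end bears a formal negative charge. In the alkyne, C5 and C7 share the triple bond; C7 carries the terminal hydrogen, and C5 carries a methylene group that leads to a pyridine ring. That ring is drawn alike on both sides of the equation. Two bonds form, N4-C5 and N2-C7, and the drawing shows none breaking. The substituted nitrogen thus meets the substituted carbon, and the end nitrogen meets the carbon with the hydrogen. The product `COC(=O)[n:4]1[n:9][n:2][cH:7][c:5]1Cc1ccccn1` holds a five-membered ring with three adjacent nitrogen atoms, and the methoxycarbonyl group and the pyridylmethyl group stand on neighbouring ring atoms. Both C5-C7 and N9-N2 stay in place as ring bonds, so the ring holds the whole former azide chain and both former alkyne carbons.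

To follow the path, two conventions are needed. What follows is electronic energy at B3LYP-D3(BJ)/def2-SVP in the gas phase, with each barrier counted from the complex of the two partners, wherever nothing else is named. By bond order is meant the Wiberg bond order in the IAO basis, by charge the IAO charge. How far apart do N4 and C5, and N2 and C7, stand near the reactant end? The point at 1% of the stretch of the path in which the bonds change has an electronic energy at B3LYP-D3(BJ)/def2-SVP in the gas phase of 14.0 kcal/mol above the complex of the two partners, with 2.49 Å for N4-C5 (bond order 0.06), 2.48 Å for N2-C7 (0.07). Where along the stretch does the transition state lie? The transition state comes at 30% of the stretch of the path in which the bonds change. How high is it? The climb comes out as a barrier that comes to 21.5 kcal/mol above the complex of the two partners, in electronic energy at B3LYP-D3(BJ)/def2-SVP in the gas phase. Beside it stands a barrier that comes to 26.1 kcal/mol above the complex of the two partners, in electronic energy at ωB97M-V/def2-TZVP//B3LYP-D3(BJ)/def2-SVP in the gas phase. How far have the two forming bonds come there? Early or late is judged here by the bond orders: on average the two forming bonds have come 23% of their way at the transition state (early under 40%, late over 60%), which makes it early; the place on the way, in per cent of the stretch, is a second measure. Along the path the bonds change in one stage.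

Beyond the transition state, the atoms to read are again N4 with C5 and N2 with C7. The point at 76% of the stretch of the path in which the bonds change has an electronic energy at B3LYP-D3(BJ)/def2-SVP in the gas phase of 17.6 kcal/mol below the complex of the two partners, with 1.75 Å for N4-C5 (bond order 0.84), 1.56 Å for N2-C7 (1.03). At 76% of that stretch the path is not yet at its end: the energy there lies 43.2 kcal/mol above the minimum at the product end of the path. The calculation finds a reaction energy of -60.8 kcal/mol between the minima at the two ends of the path, in electronic energy at B3LYP-D3(BJ)/def2-SVP in the gas phase.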